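What lay before the forecaster was the drawn reaction, `C[N:7]1N[C:9](=O)[CH2:3][CH2:4]1>>[CH2:3]=[CH2:4].C[N:7]1N[C:9]1=O`, the list of bonds that change, and the question asked; no number of the calculation was among these. The reactant `C[N:7]1[CH2:4][CH2:3][C:9](=O)N1` is a five-membered ring holding two adjacent nitrogen atoms, one of them the methyl-bearing N7, a carbonyl carbon C9 and two methylene groups, C3 and C4. On the product side stand `[CH2:3]=[CH2:4]` and the three-membered ring `C[N:7]1N[C:9]1=O`. Between the two drawings C3-C9 breaks, C4-N7 breaks, N7-C9 forms, and C4-C3 rises to a double bond.

The forecaster reasoned that the products should lie high in energy, since two sigma bonds would be given up for one pi bond and one sigma bond in a small ring. It reasoned further that the amide conjugation in that small ring would be poor. The back reaction, ethylene adding across a sigma bond, was expected to be unfavourable in orbital terms and to carry a barrier of its own. The forecaster concluded that the forward barrier should be this reverse barrier set on top of the energy cost of the products. With products that costly, the forecaster expected a late transition state, with ethylene largely formed and both breaking bonds stretched. For the two breaking bonds, the forecaster argued that C4-N7 should be the weaker and more polar one, but that N7 would have to keep some bonding while it swings toward C9. The forecaster thought that cleavage of C3-C9 would leave acyl-like character on C9, and that the lone pair of the incoming N7 would stabilise it. The forecaster therefore expected C3-C9 to be the more stretched of the two at the transition state.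

Bond orders (Wiberg, IAO basis) and IAO charges are ours, at B3LYP-D3(BJ)/def2-SVP on the geometries of the RGD1 data set. The saddle point and the energies are that set's own: electronic energies at B3LYP-D3/TZVP in the gas phase, each side as the set optimised it, each molecule on its own. The set assigned the saddle point to this reaction with a trained classifier, and it reports no path followed from it at a DFT level.

At the saddle point the reacting atoms form a ring of four atoms, N7, C9, C3 and C4. The bond beside the carbonyl group comes out with C3-C9 at 1.97 Å at the transition state. For this distance, the forecast of 2.35 Å for C3-C9 is 0.38 Å longer than the calculated value. The optimised structure has C4-N7 at 2.08 Å, and the forecast of 2.10 Å for C4-N7 is 0.02 Å longer than the calculated value and counts as a hit. The closing contact appears as N7-C9 at 1.55 Å. In bond orders, the bond order of C3-C9 at the transition state, 0.43, is larger than that of C4-N7, 0.34. The forecast that C3-C9 would be the more stretched of the two breaking bonds does not hold. The ethylene unit shows a bond order of 1.41 for C4-C3 at the transition state.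

How far has each bond come? N7-C9 has made 70% of its change in bond order, and C4-N7 has made 65% of its change in bond order. C3-C9 has made 55% of its change in bond order. On average the three forming and breaking bonds stand at 64% of their change in bond order. As to the position of the saddle point, the blind forecast that the transition state would be late holds: the saddle point is late.

The energies come next. The calculation gives a 54.6 kcal/mol reaction energy. For the way back it finds a reverse barrier of 38.8 kcal/mol above the separate products. The forward climb comes out as a barrier of 93.4 kcal/mol above the reactant. The blind forecast of 100.0 kcal/mol for the barrier lies 6.6 kcal/mol over the calculated value.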